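Let us put the two molecules side by side and read them as drawn. In `[H]/N=[N:2]\[O:1]C` the oxygen O1 carries a methyl group on one side and is bonded to N2 on the other, and N2 is doubly bonded to a terminal nitrogen that bears a hydrogen. In `N/[CH:4]=[CH:9]\N` the carbons C4 and C9 share a double bond, and each of them carries an amino group and a hydrogen. The product is `[H]/N=[N:2]\[CH:9](N)[CH:4](N)[O:1]C`.

What has to happen to get there? The bond O1-N2 breaks. The bond N2-C9 forms, and the bond O1-C4 forms. The bond C9-C4 drops to a single bond. The methoxy group ends up on C4 next to one amino group, and the nitrogen-nitrogen double bond ends up attached to C9 next to the other amino group. At the saddle point the reacting atoms O1, N2, C9 and C4 form a ring of four atoms.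

Now we need an energy, and with it a convention: the level is B3LYP-D3(BJ)/def2-SVP in the gas phase and the energies are given in electronic energy, unless something else is named; a barrier is counted from the separated molecules. How high does this four-membered arrangement sit above the two molecules? At the level of the geometries themselves, we get a 33.7 kcal/mol barrier in electronic energy above the separated molecules at B3LYP-D3(BJ)/def2-SVP in the gas phase.

What does that number become when the same optimised structures, saddle point and minima alike, are handed to other levels as single points? We take them in the order of their names. Next on the board is a 40.0 kcal/mol barrier in electronic energy above the separated molecules at B3LYP/def2-SVP//B3LYP-D3(BJ)/def2-SVP in the gas phase. As a difference, set against B3LYP-D3(BJ)/def2-SVP, B3LYP/def2-SVP//B3LYP-D3(BJ)/def2-SVP raises the barrier, counted from the separated molecules, by 6.3 kcal/mol, both in electronic energy in the gas phase.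

Then we change to the next name. Here the calculation yields a 50.6 kcal/mol barrier in electronic energy above the separated molecules at M06-2X/def2-TZVP//B3LYP-D3(BJ)/def2-SVP in the gas phase. Written as a difference again, set against B3LYP-D3(BJ)/def2-SVP, M06-2X/def2-TZVP//B3LYP-D3(BJ)/def2-SVP raises the barrier, counted from the separated molecules, by 16.9 kcal/mol, both in electronic energy in the gas phase.

One level remains on our board. For it we write down a 49.2 kcal/mol barrier in electronic energy above the separated molecules at ωB97M-V/def2-TZVP//B3LYP-D3(BJ)/def2-SVP in the gas phase. And for the difference, set against B3LYP-D3(BJ)/def2-SVP, ωB97M-V/def2-TZVP//B3LYP-D3(BJ)/def2-SVP raises the barrier, counted from the separated molecules, by 15.4 kcal/mol, both in electronic energy in the gas phase.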